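`CCOC(=O)N1CCC2(CC1)C[C:1](=[O:4])[C@H](C)O2.[IrH+:6]<-1<-2<-3<-45(<-[NH2:7]CC[N:5]5S(=O)(=O)c5ccc(cc5)C)<-[cH]5[cH]1[cH]4[cH-]2[cH]35`

I begin with what stays put on both sides: the ethyl carbamate on the piperidine nitrogen, the spiro carbon, the five-membered ring with its oxygen and methyl, and the tosyl group on N5. Here is the step.

`CCOC(=O)N1CCC2(CC1)C[C:1](=[O:4])[C@H](C)O2.[IrH+:6]<-1<-2<-3<-45(<-[NH2:7]CC[N:5]5S(=O)(=O)c5ccc(cc5)C)<-[cH]5[cH]1[cH]4[cH-]2[cH]35>>CCOC(=O)N1CCC2(CC1)C[C@H:1]([OH:4])[C@H](C)O2.[Ir+:6]<-1<-2<-3<-45([N:5](CC[NH:7]5)S(=O)(c5ccc(cc5)C)=O)<-[cH]5[cH]4[cH-]3[cH]1[cH]25`

C1 is the carbonyl carbon and O4 its oxygen. N5 and N7 sit at the ends of the ethylene bridge. The step is a transfer of two hydrogens, one from iridium and one from nitrogen, to a carbonyl group. In the drawing C1-H6 and O4-H7 form, and Ir6-H6 and N7-H7 break. OrbMol v2 (a neural network potential) provided energies and coordinates. At the start Ir6 bears cyclopentadienyl and a tosylated ethylenediamine. This is one step of the cycle, from a complex treated as already formed. The whole is neutral, as the charges drawn on the metal and on its ring cancel. The two molecules make up one complex at the start and at the end.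

The forecaster was given the structures, the type of step, the method and a remark on the start, but no number. It read the bare cyclopentadienyl ring as a weaker donor than a permethylated one, which left the hydride on Ir6 only moderately nucleophilic. It took the tosyl group as pulling density from N5, which stabilised the amido end and made the proton on N7 fairly acidic. That proton, it reasoned, would hydrogen-bond to O4 first and pre-organise a six-membered arrangement for H6 moving to C1 and H7 moving to O4. It judged the ketone more electrophilic than a simple dialkyl ketone, given the strained five-membered ring and the nearby ring oxygen, and pictured the hydride leading with the proton lagging. It reasoned that the strong metal-hydride bond argued against a tiny barrier, while the pre-organised geometry argued for a moderate one. For the balance it set the gain from the alcohol against the cost of the metal-hydride bond and the unsaturated amido centre, and it placed the saddle point centrally.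

Now I open the calculation. I follow H6 first. Ir6-H6 passes from 1.59 Å before the step to 1.86 Å at the saddle point. The guess for Ir6-H6 in the transition structure, 1.74 Å, ended up 0.12 Å too short. C1-H6 moves from 1.21 Å at the saddle to 1.09 Å after the step. The guess for C1-H6 at the transition state, 1.52 Å, lay 0.31 Å too long. The hydride still bridges metal and carbon at the saddle point, nearer to carbon, while the proton is on the move. The angle Ir6-H6-C1 measures 151° at the saddle.

Then I follow H7. N7-H7 is 1.02 Å before the step and 1.22 Å in the transition state. O4-H7 is 0.97 Å after the step. The saddle-point length of O4-H7 is left out, as the method fixes it less well. At the transition state the angle N7-H7-O4 comes to 166°.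

I check the frame around them. O4-C1 runs from 1.21 Å before the step to 1.32 Å at the transition state and to 1.41 Å after the step. Ir6-N7 runs from 2.14 Å through 2.09 Å at the transition state to 1.93 Å. Ir6-N5 passes from 2.13 Å before the step to 2.07 Å at the saddle and to 2.04 Å after the step.

OrbMol v2 aims to copy ωB97M-V/def2-TZVPD, and a small network taught at that level on similar steps corrected its electronic energies. Now I turn to the energies. Gas-phase electronic energy is meant, counted from the first minimum. The step has an activation barrier of 18.3 kcal/mol. One arrangement and conformer of the partners was followed, and a lower one may exist. For the barrier the forecast was 10.0 kcal/mol, 8.3 kcal/mol too low. The end lies 7.2 kcal/mol above the start. From there I read a return barrier of 11.1 kcal/mol. Zero-point energy is left out of the electronic energies, and a hydrogen moves in this step. For end minus start the guess came to 1.0 kcal/mol, 6.2 kcal/mol too low.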